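The forecaster could see the drawn structures, the bonds that change, the level, the medium and the question put to it. It could see no number of the calculation.

The reaction as drawn is `C1CC[S:8]CC1.CC[C@H:5](C)[Cl:1]>>CC[C@@H:5](C)[S+:8]1CCCCC1.[Cl-:1]`. The step drawn here, read from left to right, is a bimolecular alkylation of a sulfide by an alkyl halide to a sulfonium salt. Partner A is `C1CC[S:8]CC1`, which bears S8, and partner B is `CC[C@H:5](C)[Cl:1]`, which bears Cl1 and C5.

The ring of partner A has six atoms, one of them sulfur, and no multiple bond. In partner B, C5 carries a methyl group, an ethyl group, a hydrogen and Cl1. S8-C5 forms and C5-Cl1 breaks. Both partners are neutral as drawn, and the right-hand side holds a sulfonium cation and a chloride anion.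

What barrier should that cost? The forecaster reasoned that sulfur would attack C5 from the side opposite Cl1. It thought that two uncharged molecules would have to pay for creating ions. It expected the methyl and ethyl groups on C5 to raise the barrier compared with a primary substrate. It judged the sulfur a neutral and weakly basic partner, and it judged chloride a moderate leaving group. It guessed one figure for the barrier above the complex.

What shape should the saddle point have? The forecaster reasoned that the step would be uphill or close to thermoneutral even in a polar medium. It expected the transition state to sit past the midpoint, with the carbon-chlorine bond stretched well beyond its normal length and the sulfur-carbon bond fairly well developed. It guessed a late transition state. It expected the distances S8-C5 and C5-Cl1 to be nearly equal, and it guessed a figure for each.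

How many stages does the path have? The path has a single stage.

How high is the climb? Unless something else is named, an energy here is a free energy (harmonic, 1 atm) at B3LYP-D3(BJ)/ma-def2-SVP (with p functions on hydrogen) in a conductor-like polarizable continuum model of acetonitrile, and a barrier is counted from the complex of the two partners; the geometries were optimised in that medium too. One figure for the climb is a barrier in free energy (harmonic, 1 atm) above the complex of the two partners at ωB97M-V/def2-TZVP//B3LYP-D3(BJ)/ma-def2-SVP (with p functions on hydrogen) in a conductor-like polarizable continuum model of acetonitrile that comes to 25.5 kcal/mol. A second is a barrier in free energy (harmonic, 1 atm) above the complex of the two partners at PBE0-D3(BJ)/def2-TZVP//B3LYP-D3(BJ)/ma-def2-SVP (with p functions on hydrogen) in a conductor-like polarizable continuum model of acetonitrile that comes to 23.6 kcal/mol. A third is a barrier in free energy (harmonic, 1 atm) above the complex of the two partners at B3LYP-D3(BJ)/def2-TZVP//B3LYP-D3(BJ)/ma-def2-SVP (with p functions on hydrogen) in a conductor-like polarizable continuum model of acetonitrile that comes to 19.3 kcal/mol. The fourth is a barrier in free energy (harmonic, 1 atm) above the complex of the two partners at B3LYP-D3(BJ)/ma-def2-SVP (with p functions on hydrogen) in a conductor-like polarizable continuum model of acetonitrile that comes to 16.8 kcal/mol. The blind forecast of 27.0 kcal/mol for the barrier in free energy (harmonic, 1 atm) above the complex of the two partners at B3LYP-D3(BJ)/ma-def2-SVP (with p functions on hydrogen) in a conductor-like polarizable continuum model of acetonitrile lies 10.2 kcal/mol over the calculated value.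

And the step as a whole? It comes with a reaction energy of -4.0 kcal/mol in free energy (harmonic, 1 atm) between the minima at the two ends of the path at B3LYP-D3(BJ)/ma-def2-SVP (with p functions on hydrogen) in a conductor-like polarizable continuum model of acetonitrile.

What are the distances? For the carbon-chlorine bond, the calculation has a C5-Cl1 distance of 1.87 Å at the reactant end of the path and a C5-Cl1 distance of 2.57 Å at the transition state. The forecast of 2.42 Å for C5-Cl1 is 0.15 Å shorter than the calculated value and counts as a hit. In the optimised structures, the sulfur-carbon bond shows an S8-C5 distance of 1.87 Å at the product end of the path and an S8-C5 distance of 2.69 Å at the transition state. The forecast of 2.38 Å for S8-C5 is 0.31 Å shorter than the calculated value.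

How is charge shared among the three atoms? Bond orders are Wiberg bond orders in the IAO basis and charges are IAO charges. Here the computed path sets 0.00 e on S8 at the reactant end of the path beside 0.16 e on S8 at the transition state. Next stands -0.02 e on C5 at the reactant end of the path beside 0.12 e on C5 at the transition state. The third pair is -0.22 e on Cl1 at the reactant end of the path and -0.75 e on Cl1 at the transition state. Between the partners, partner A has given up 0.23 e of charge at the transition state. On the other side, partner B has taken up 0.23 e of charge at the transition state.

What does it cost to bring each partner into shape? The electronic distortion energy of partner A at B3LYP-D3(BJ)/ma-def2-SVP (with p functions on hydrogen) in a conductor-like polarizable continuum model of acetonitrile, 0.1 kcal/mol, is smaller than that of partner B, 23.0 kcal/mol. Against that stands an electronic interaction energy of -10.5 kcal/mol between the two distorted partners at the transition state at B3LYP-D3(BJ)/ma-def2-SVP (with p functions on hydrogen) in a conductor-like polarizable continuum model of acetonitrile.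

How do the frontier orbitals of the partners face each other? The gap from the HOMO of partner B to the LUMO of partner A at B3LYP-D3(BJ)/ma-def2-SVP (with p functions on hydrogen), 8.6 eV, is larger than the gap from the HOMO of partner A to the LUMO of partner B at B3LYP-D3(BJ)/ma-def2-SVP (with p functions on hydrogen), 6.3 eV.

How far have the two bonds come at the saddle point? The optimised structure has an S8-C5 bond order of 0.28 at the transition state and a C5-Cl1 bond order of 0.32. S8-C5 has covered 31% of the way to its product bond order. C5-Cl1 has covered 66% of the way to its product bond order. C5-Cl1 is further along than S8-C5 at the transition state. On average the two forming and breaking bonds stand at 48% of their change in bond order at the transition state. The blind forecast that the transition state would be late does not hold: the saddle point is central.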